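`Br[c:2]1o[cH:4][cH:1][cH:6]1.C1CC1[CH:8]=[O:9]`

Six atoms make up the ring in which the bonds change at the saddle point: C2, C6, C1 and C4 of the bromofuran `Brc1ccco1`, and C8 and O9 of the aldehyde `O=CC1CC1`. The whole step is `Br[c:2]1o[cH:4][cH:1][cH:6]1.C1CC1[CH:8]=[O:9]>>Br[C@@:2]12O[C@@H:4]([CH:1]=[CH:6]1)[C@H:8](C1CC1)[O:9]2`. Two new bonds appear in the drawn product `Br[C@:2]12[CH:6]=[CH:1][C@H:4](O1)[C@H:8](C1CC1)[O:9]2`. C4-C8 forms between an unsubstituted carbon next to the furan oxygen and the carbonyl carbon, which carries the cyclopropyl group. C2-O9 forms between the bromine-bearing carbon and the carbonyl oxygen. Within the furan part, C4-C1 drops to a single bond, C6-C2 drops to a single bond, and C1-C6 rises to a double bond. In the aldehyde part, C8-O9 drops to a single bond. The product is a bicycle in which the former furan oxygen bridges C2 and C4. The transition state located for this step is the exo one.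

The saddle point and the minima on both sides were optimised at B3LYP-D3(BJ)/def2-SVP in the gas phase; the other two levels enter as single points on those geometries. What a case of this kind leaves open is a matter of bookkeeping. By how much does the barrier differ when the same structures are evaluated at another level? In which direction does each change of level act? And what do the barriers themselves come to?

A convention is needed before any energy is quoted: barriers are counted from the separated molecules; unless something else is named they are given in electronic energy, in the gas phase, at B3LYP-D3(BJ)/def2-SVP.

Keeping the functional and exchanging the basis set is the natural change to consider at the start: going from B3LYP-D3(BJ)/def2-SVP to B3LYP-D3(BJ)/6-31G(d)//B3LYP-D3(BJ)/def2-SVP, in electronic energy in the gas phase, lowers the barrier, counted from the separated molecules, by 1.3 kcal/mol. The remaining level differs in both respects: going from B3LYP-D3(BJ)/def2-SVP to PBE0-D3(BJ)/def2-TZVP//B3LYP-D3(BJ)/def2-SVP, in electronic energy in the gas phase, lowers the barrier, counted from the separated molecules, by 2.2 kcal/mol.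

For the barriers themselves, in the same order of levels, on the geometries optimised at B3LYP-D3(BJ)/def2-SVP, the saddle point's and those of the minima on both sides, the barrier in electronic energy above the separated molecules in the gas phase comes to 27.1 kcal/mol at B3LYP-D3(BJ)/def2-SVP, 25.8 kcal/mol at B3LYP-D3(BJ)/6-31G(d) and 24.9 kcal/mol at PBE0-D3(BJ)/def2-TZVP.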